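`CCOC(=O)C[C@:1](C)([CH3:5])[Se@:3](C)=[O:6]`

Which of the bonds H5-O6, H5-C5 and C1-Se3 have to be made, and which have to be broken, in `CCOC(=O)C[C@:1](C)([CH3:5])[Se@:3](C)=[O:6]>>CCOC(=O)C[C:1](C)=[CH2:5].C[Se:3][OH:6]`?

As drawn, from left to right, this step is a selenoxide syn elimination.

H5-O6 is the bond to be made; H5-C5 and C1-Se3 are the bonds to be broken. H5 passes from C5 to O6, and Se3 leaves C1, taking O6 with it. C5-C1 rises to a double bond.

What sits at the reacting atoms of the one molecule that goes in? The reactant is `CCOC(=O)CC(C)(C)[Se@](C)=O`, an ethyl ester. A methylene group joins the ester carbonyl carbon to C1. C1 carries that methylene group, the methyl carbon C5, a further methyl group and Se3. H5 is one of the three hydrogens on C5. Se3 carries O6 and a methyl group of its own.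

What are the two molecules that come out? One is `[CH2:5]=[C:1](C)CC(=O)OCC`, an unsaturated ester in which C5 is a terminal methylene group. The other is `C[Se:3][OH:6]`, a selenenic acid in which O6 carries the former H5. The link between selenium and oxygen is drawn double in the reactant and single here.

The barriers told here are electronic energies, all at B3LYP-D3(BJ)/def2-SVP; barriers are heights above the reactant at its lowest located minimum; the structures are the gas-phase ones throughout, and a solvent model is laid on them in single-point calculations.

In the gas phase this step's barrier is 15.6 kcal/mol; in a conductor-like polarizable continuum model of toluene it is 16.9 kcal/mol; the shift with the change of medium is +1.3 kcal/mol.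

Looking at all 134 counted steps of this class, the same change of medium shifts the barrier by +1.1 kcal/mol in the median, and by +0.4 kcal/mol to +1.5 kcal/mol in eight of ten; this step belongs to those counted and lies within that span.

If a further step of this class is in question, add 1.1 kcal/mol to the value in the gas phase, and the result estimates that step's barrier in the conductor-like model of toluene, plus or minus 0.7 kcal/mol, the span's greatest distance from the median; the margin is as wide as the shift scatters in the class and says nothing of a model's accuracy; at 0.7 kcal/mol the margin is over half of the median's 1.1 kcal/mol: the rule says which way the barrier shifts rather than how far.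

For the step at hand, 15.6 kcal/mol plus 1.1 kcal/mol gives 16.7 kcal/mol; the calculation in the conductor-like model of toluene gives 16.9 kcal/mol, and that leaves 0.2 kcal/mol, inside the margin; with nothing added the gap would be 1.3 kcal/mol. This step's gas-phase barrier is better taken from ωB97M-V/def2-TZVP, which on the same geometries gives 24.0 kcal/mol.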